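How high is the barrier for this step, and how close does a forecast from the bare structures come?

Begin with what the forecaster could see, and what it could not. It had the structures, the list of bonds that change, the level and the medium, and it had no number from any calculation. You can stand in the same place. Here is the step as drawn: `COB(OC)[C@@H]1[C@@H](C)[C@@H:9]2[CH:3]=[N:4][C@H:6]1[N:5]=[N:8]2>>COB(OC)[C@@H]1[C@@H](C)[CH:9]=[CH:3][N:4]=[CH:6]1.[N:8]#[N:5]`.

The step drawn here, read from left to right, is a retro-Diels-Alder loss of dinitrogen from the bicyclic adduct of an azine and an alkene.

Read the left side slowly. The reactant is built on a six-membered ring that holds one nitrogen, and one ring carbon carries a dimethoxyboryl group while its neighbour carries a methyl group. The boron-bearing carbon is joined to C6, and the methyl-bearing carbon is joined to C9. C3 and N4 share a double bond. A bridge of two nitrogens, N5 and N8, doubly bonded to each other, spans the ring: N5 sits on C6 and N8 sits on C9. On the right side the bridge has left as dinitrogen and the six-membered ring remains. So two bonds break, C9-N8 and N5-C6. As drawn, C9-C3 rises to a double bond, C6-N4 rises to a double bond, and N4-C3 drops to a single bond.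

The forecaster reasoned that a very stable diatomic leaves here and that the new ring gains conjugation. It thought the extra conjugation should keep the barrier under that of a plain bicyclic azo compound. It reasoned that a compact transition state would keep the free-energy barrier close to the electronic one. The forecaster concluded with a single figure for the barrier. The forecaster judged the two breaking bonds to be unequal. It reasoned that the lone pair of N4 could stabilize positive character developing at C6. It expected both bonds to be stretched at the transition state, with N5-C6 a little longer than C9-N8. The forecaster pictured the two bonds and the emerging triple bond all partway along. It concluded that the transition state would be central.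

Now for the calculation. Energies are given in free energy (harmonic, 1 M) at ωB97M-V/def2-TZVP//B3LYP-D3(BJ)/def2-SVP in the gas phase, unless something else is named, and a barrier is counted from the minimum at the reactant end of the path.

How high is the climb, then? On the geometries optimised at B3LYP-D3(BJ)/def2-SVP, the saddle point's and those of the minima on both sides, the barrier in free energy (harmonic, 1 M) above the minimum at the reactant end of the path in the gas phase comes to 6.2 kcal/mol at B3LYP-D3(BJ)/def2-SVP, 5.6 kcal/mol at B3LYP/6-31G(d), 8.4 kcal/mol at M06-2X/def2-TZVP, 9.0 kcal/mol at PBE0-D3(BJ)/def2-TZVP and 9.8 kcal/mol at ωB97M-V/def2-TZVP. The blind forecast of 27.0 kcal/mol for the barrier in free energy (harmonic, 1 M) above the minimum at the reactant end of the path at ωB97M-V/def2-TZVP//B3LYP-D3(BJ)/def2-SVP in the gas phase lies 17.2 kcal/mol over the calculated value. The full step carries a -43.3 kcal/mol reaction energy in free energy (harmonic, 1 M) between the minima at the two ends of the path at ωB97M-V/def2-TZVP//B3LYP-D3(BJ)/def2-SVP in the gas phase. Going from the gas phase to the SMD (solvation model based on density) continuum model of acetonitrile at B3LYP-D3(BJ)/def2-SVP, in electronic energy, raises the barrier, counted from the reactant at its lowest located minimum, by 2.2 kcal/mol. Going from the gas phase to the SMD (solvation model based on density) continuum model of toluene at B3LYP-D3(BJ)/def2-SVP, in electronic energy, raises the barrier, counted from the reactant at its lowest located minimum, by 1.2 kcal/mol.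

Next comes the geometry of the bridge. Take the bond on the C9 side. Along the path the structure goes from C9-N8 at 1.50 Å at the reactant end of the path to C9-N8 at 1.85 Å at the transition state. The forecast of 2.05 Å for C9-N8 is 0.20 Å longer than the calculated value. On the far side of the bridge the same stretch of path runs from N5-C6 at 1.50 Å at the reactant end of the path to N5-C6 at 1.81 Å at the transition state. The forecast of 2.18 Å for N5-C6 is 0.37 Å longer than the calculated value. N5-C6 at the transition state, 1.81 Å, is shorter than C9-N8, 1.85 Å.

How far has each bond come? Charges are IAO charges and bond orders are Wiberg bond orders in the IAO basis, at B3LYP-D3(BJ)/def2-SVP. Around the ring the path reaches a C9-C3 bond order of 1.26 at the transition state, a C6-N4 bond order of 1.28 and an N4-C3 bond order of 1.57. Between the two leaving nitrogens stands an N8-N5 bond order of 2.34. The bonds that break stand at a C9-N8 bond order of 0.56 and an N5-C6 bond order of 0.57. The path has a single stage, and along the path C9-N8 and N5-C6 change together. C9-N8 has covered 41% of the way to its product bond order at the transition state, and N5-C6 has covered 39% of the way to its product bond order. C9-N8 and N5-C6 are about equally far along at the transition state. On average the two breaking bonds stand at 40% of their change in bond order at the transition state. The blind forecast that the transition state would be central holds: this is a central transition state.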